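`CC(C)Oc1cccc[n:5]1.[CH2:3]1[O:6][O:4]1`

Look at what sits around the reacting atoms. You have a pyridine ring with its nitrogen, N5, and the ring carbon next to N5 bears an isopropoxy group. The other partner is a three-membered ring. In it C3 is a methylene carbon bonded to O4 and O6, and those two oxygens are bonded to each other. Here is the step as drawn: `CC(C)Oc1cccc[n:5]1.[CH2:3]1[O:6][O:4]1>>CC(C)Oc1cccc[n+:5]1[O-:6].[CH2:3]=[O:4]`. As drawn, from left to right, this step is an oxidation of a pyridine at nitrogen to its N-oxide by a dioxirane. Read the bonds off the drawing: N5-O6 forms, O6-O4 breaks, O6-C3 breaks, and O4-C3 rises to a double bond.

What can you work out from the structures alone? One would expect the lone pair on N5 to attack O6 along the axis of the O6-O4 bond. The forecaster reasoned that the isopropoxy group would make N5 a somewhat weaker nucleophile than the nitrogen of a plain pyridine. The forecaster expected a barrier a little above that of a plain pyridine. The forecaster judged that the transition state would be central. It reasoned that the large driving force should pull it forward while the peroxide bond should already be stretched for the new bond to form. The forecaster expected O6-O4 to change first. It reasoned that O6-C3 would break only once negative charge had built up on O4. It concluded that the single pass would run in two stages through its one transition state.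

Now to the calculation. Unless something else is named, barriers are counted from the complex of the two partners and given in electronic energy, in the gas phase, at B3LYP-D3(BJ)/def2-SVP. The charges are IAO charges and the bond orders are of Wiberg's kind, in the IAO basis. Keep your eye on O6, the atom that changes partners. At 3% of the stretch of the path in which the bonds change, the electronic energy at B3LYP-D3(BJ)/def2-SVP in the gas phase is 8.9 kcal/mol above the complex of the two partners, with N5-O6 at 2.22 Å (bond order 0.09), O6-O4 at 1.56 Å (0.87), O6-C3 at 1.37 Å (0.96).

Where does the transition state lie? The blind forecast that the transition state would be central does not hold: at the transition state the three forming and breaking bonds stand, on average, at 36% of their change in bond order; under 40% counts as early and over 60% as late, so it is early; the per cent of the stretch measures something else, the place on the way.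

How high is the climb? The calculation gives a barrier that comes to 27.2 kcal/mol above the complex of the two partners, in electronic energy at ωB97M-V/def2-TZVP//B3LYP-D3(BJ)/def2-SVP in the gas phase. Beside it stands a barrier that comes to 16.7 kcal/mol above the complex of the two partners, in electronic energy at B3LYP-D3(BJ)/def2-SVP in the gas phase. The blind forecast of 14.0 kcal/mol for the barrier in electronic energy above the complex of the two partners at B3LYP-D3(BJ)/def2-SVP in the gas phase lies 2.7 kcal/mol under the calculated value.

Do the bonds change in one go or in separate phases? The blind forecast that the path would run in two stages does not hold: along the path the bonds change in one stage. And the sequence of the two breaking bonds? The forecast that O6-O4 would change before O6-C3 along the path holds: along the path O6-C3 lags behind O6-O4. For those two bonds, O6-O4 has made half of its change by 33% of the stretch of the path in which the bonds change, and O6-C3 has made half of its change by 60% of that stretch.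

Now take O6 once more, with N5, O4 and C3 around it. At 97% of the stretch of the path in which the bonds change, the electronic energy at B3LYP-D3(BJ)/def2-SVP in the gas phase is 22.1 kcal/mol below the complex of the two partners, with N5-O6 at 1.29 Å (bond order 1.18), O6-O4 at 2.66 Å (0.05), O6-C3 at 2.18 Å (0.13). The point at 97% of that stretch is not the path's end: its energy stands 6.4 kcal/mol above the minimum at the product end of the path. The step has a reaction energy that comes to -28.5 kcal/mol between the minima at the two ends of the path, in electronic energy at B3LYP-D3(BJ)/def2-SVP in the gas phase. This step's reaction energy is better taken from ωB97M-V/def2-TZVP, which on the same geometries gives -21.2 kcal/mol.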